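As drawn, the ring of `C[C@@H:6]1[N:2]=[N:8][CH2:7][CH:1]=[C:5]1Cc1ccccc1` holds a nitrogen-nitrogen double bond and a carbon-carbon double bond. C6 carries a methyl group and a hydrogen and is bonded to N2. C7 is an unsubstituted methylene bonded to N8. C5 bears a benzyl group and is bonded to C6, and C1 carries only a hydrogen between C5 and C7. The step is written as `C[C@@H:6]1[N:2]=[N:8][CH2:7][CH:1]=[C:5]1Cc1ccccc1>>C/[CH:6]=[C:5](\Cc1ccccc1)[CH:1]=[CH2:7].[N:2]#[N:8]`.

As drawn, from left to right, this step is a retro-Diels-Alder loss of dinitrogen from a 3,6-dihydropyridazine to a diene.

C6-N2 and C7-N8 break, and N2 and N8 leave as dinitrogen. C5-C1 drops to a single bond, while C6-C5 and C1-C7 rise to double bonds.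

The forecaster reasoned that products holding a nitrogen-nitrogen triple bond and a conjugated diene would supply an enormous driving force. It reasoned that so strongly exothermic a step should have an early transition state that still looks much like the ring. It expected a single transition state with no intermediate, so the path should run in one stage. The forecaster argued that C6 should tolerate partial radical or cationic character better than C7. It mistakenly took the benzyl group to conjugate with the emerging C6-C5 double bond and so also favour loosening on that side, though a saturated methylene separates the phenyl ring from that bond. The forecaster concluded that C6-N2 should change before C7-N8 within the same event. The forecaster judged that such rings should lose dinitrogen under mild heating, and it inferred a value for the barrier from that.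

Energies are given in electronic energy at B3LYP-D3(BJ)/def2-SVP in the gas phase, unless something else is named, and a barrier is counted from the minimum at the reactant end of the path. By bond order is meant the Wiberg bond order in the IAO basis.

Consider the two bonds that tie the departing nitrogen atoms to the ring, C6-N2 and C7-N8. On the climb, at 26% of the stretch of the path in which the bonds change the electronic energy at B3LYP-D3(BJ)/def2-SVP in the gas phase is 9.4 kcal/mol above the minimum at the reactant end of the path, with C6-N2 at 1.85 Å (bond order 0.58), C7-N8 at 1.80 Å (0.62).

Where does the transition state lie? The transition state lies at 27% of the stretch of the path in which the bonds change.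

The climb to it comes out as a barrier of 9.5 kcal/mol in electronic energy above the minimum at the reactant end of the path at B3LYP-D3(BJ)/def2-SVP in the gas phase. Beside it stands a barrier of 12.7 kcal/mol in electronic energy above the minimum at the reactant end of the path at ωB97M-V/def2-TZVP//B3LYP-D3(BJ)/def2-SVP in the gas phase.

On the height of the climb, the blind forecast of 28.0 kcal/mol for the barrier in electronic energy above the minimum at the reactant end of the path at B3LYP-D3(BJ)/def2-SVP in the gas phase was 18.5 kcal/mol too high.

The blind forecast that the transition state would be early holds: judged by how far the bond changes have come, the transition state is early.

Do C6-N2 and C7-N8 change together or one after the other? The forecast that C6-N2 would change before C7-N8 along the path does not hold: along the path C6-N2 and C7-N8 change together. At the transition state, C6-N2 and C7-N8 are about equally far along. In the calculation, C6-N2 is half changed at 33% of the stretch of the path in which the bonds change, and C7-N8 is half changed at 35% of that stretch.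

The blind forecast that the path would run in one stage holds: the path has a single stage.

For C6-N2 and C7-N8 the path then shows that at 76% of the stretch of the path in which the bonds change the electronic energy at B3LYP-D3(BJ)/def2-SVP in the gas phase is 12.2 kcal/mol below the minimum at the reactant end of the path, with C6-N2 at 2.32 Å (bond order 0.10), C7-N8 at 2.35 Å (0.10).

The point at 76% of that stretch is not the path's end: its energy stands 16.8 kcal/mol above the minimum at the product end of the path. The calculation gives the step a reaction energy of -29.0 kcal/mol in electronic energy between the minima at the two ends of the path at B3LYP-D3(BJ)/def2-SVP in the gas phase.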